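`N#Cc1cccc([C@@H:9]2[CH:4]=[CH:2][CH2:8][S:7]2(=O)=O)c1`

Start with what has to go: C9-S7 breaks and C8-S7 breaks, and the sulfur leaves the carbon frame. Then look at what happens to the carbons left behind. C9-C4 rises to a double bond, C2-C8 rises to a double bond, and C4-C2 drops to a single bond. Write the whole step out for yourself: `N#Cc1cccc([C@@H:9]2[CH:4]=[CH:2][CH2:8][S:7]2(=O)=O)c1>>N#Cc1cccc(/[CH:9]=[CH:4]/[CH:2]=[CH2:8])c1.O=[S:7]=O`. The reactant `N#Cc1cccc([C@@H]2C=CCS2(=O)=O)c1` carries a ring of five atoms, four carbons and one sulfur, and the benzene ring with the cyano group hangs on one of those carbons. What comes out? The diene `C=C/C=C/c1cccc(C#N)c1` and sulfur dioxide, `O=S=O`.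

Now somebody quotes you the barrier of this step. What number do they have in mind? Which kind of energy, and which method? How far apart do those numbers lie? Let us take them one at a time, for one and the same saddle point.

Unless something else is named, an energy here is an electronic energy at ωB97M-V/def2-TZVP on geometries from B3LYP-D3(BJ)/def2-SVP in the gas phase, and a barrier is counted from the reactant at its lowest located minimum. On that footing the step has a 29.8 kcal/mol barrier in electronic energy above the reactant at its lowest located minimum at ωB97M-V/def2-TZVP//B3LYP-D3(BJ)/def2-SVP in the gas phase.

Now keep the saddle point and change the kind of energy. Put in the zero-point energy and you have a 27.9 kcal/mol barrier in electronic energy with zero-point energy above the reactant at its lowest located minimum at ωB97M-V/def2-TZVP//B3LYP-D3(BJ)/def2-SVP in the gas phase. Go on to enthalpy, and the step shows a 28.3 kcal/mol barrier in enthalpy above the reactant at its lowest located minimum at ωB97M-V/def2-TZVP//B3LYP-D3(BJ)/def2-SVP in the gas phase. Then comes the free energy. The free energy of activation is the difference in Gibbs free energy between the transition state and the reactant, the quantity that enters the rate constant of a step. With every mode treated as harmonic, you get a 27.0 kcal/mol barrier in free energy (harmonic, 1 atm) above the reactant at its lowest located minimum at ωB97M-V/def2-TZVP//B3LYP-D3(BJ)/def2-SVP in the gas phase. Does the standard state enter? Here you find a 27.0 kcal/mol barrier in free energy (harmonic, 1 M) above the reactant at its lowest located minimum at ωB97M-V/def2-TZVP//B3LYP-D3(BJ)/def2-SVP in the gas phase. And the low modes? Treated after Grimme, they give a 27.2 kcal/mol barrier in free energy (low modes after Grimme, 1 atm) above the reactant at its lowest located minimum at ωB97M-V/def2-TZVP//B3LYP-D3(BJ)/def2-SVP in the gas phase, and on the other standard state you find a 27.2 kcal/mol barrier in free energy (low modes after Grimme, 1 M) above the reactant at its lowest located minimum at ωB97M-V/def2-TZVP//B3LYP-D3(BJ)/def2-SVP in the gas phase.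

You can walk the same ladder at the method that produced the geometries. Going from electronic energy to electronic energy with zero-point energy at B3LYP-D3(BJ)/def2-SVP in the gas phase lowers the barrier, counted from the reactant at its lowest located minimum, by 1.9 kcal/mol. Next, going from electronic energy to enthalpy at B3LYP-D3(BJ)/def2-SVP in the gas phase lowers the barrier, counted from the reactant at its lowest located minimum, by 1.5 kcal/mol. At the end of the ladder, going from electronic energy to free energy (harmonic, 1 atm) at B3LYP-D3(BJ)/def2-SVP in the gas phase lowers the barrier, counted from the reactant at its lowest located minimum, by 2.8 kcal/mol.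

What happens if you leave the structures alone and change the method? On the geometries optimised at B3LYP-D3(BJ)/def2-SVP, the saddle point's and those of the minima on both sides, the barrier in electronic energy above the reactant at its lowest located minimum in the gas phase comes to 16.2 kcal/mol at B3LYP-D3(BJ)/def2-SVP, 24.3 kcal/mol at M06-2X/6-311+G(d,p), 24.8 kcal/mol at ωB97X-D/def2-SVP, 29.1 kcal/mol at ωB97X-D/def2-TZVP and 29.8 kcal/mol at ωB97M-V/def2-TZVP. Now take the geometry's own method as your reference point and compare each of the others with it in turn. For the first, going from B3LYP-D3(BJ)/def2-SVP to M06-2X/6-311+G(d,p)//B3LYP-D3(BJ)/def2-SVP, in electronic energy in the gas phase, raises the barrier, counted from the reactant at its lowest located minimum, by 8.1 kcal/mol. For the second, going from B3LYP-D3(BJ)/def2-SVP to ωB97X-D/def2-SVP//B3LYP-D3(BJ)/def2-SVP, in electronic energy in the gas phase, raises the barrier, counted from the reactant at its lowest located minimum, by 8.6 kcal/mol. And for the third, going from B3LYP-D3(BJ)/def2-SVP to ωB97X-D/def2-TZVP//B3LYP-D3(BJ)/def2-SVP, in electronic energy in the gas phase, raises the barrier, counted from the reactant at its lowest located minimum, by 12.9 kcal/mol.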